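Question: how does the carbamoyl group of `N[C:5](=O)[C@@H:2](N)[C:9](=[O:6])O` move from carbon to oxygen to give `N/C=C(\O)OC(N)=O`, and what does the step cost?

Start with the structures as drawn. C2 is the stereogenic carbon of the reactant. It bears an amino group, a hydrogen, the carbamoyl carbon C5 and the carboxyl carbon C9. C5 carries its own carbonyl oxygen and an amino group. C9 carries a hydroxyl group and the carbonyl oxygen O6. In the product C5 sits on O6, and C2 and C9 are joined by a double bond. The labelled reaction is `N[C:5](=O)[C@@H:2](N)[C:9](O)=[O:6]>>N[C:5](=O)[O:6]/[C:9](O)=[CH:2]/N`. C5-O6 forms. C2-C5 breaks. C2-C9 rises to a double bond. C9-O6 drops to a single bond. The reacting atoms C2, C5, O6 and C9 form a ring of four atoms at the transition state.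

What would one expect from the structures alone? The forecaster reasoned that a four-membered arrangement would be costly, since the migrating carbon would have to be partly bonded to both ends at once. It reasoned that two features should soften this. The forecaster pictured the carbamoyl carbon as electrophilic and the acid oxygen as a fair nucleophile, so that the new bond could begin to form while the old one was still little stretched. The forecaster argued that the amino group on C2 would steady the electron density developing there as the carbon-carbon bond loosened, but this is probably mistaken: an amino group is mainly a π donor, and it is the carboxyl group that can take up such density. The forecaster therefore expected attack by oxygen to be the cheap part and the cleavage to be the expensive part, so that C5-O6 would change before C2-C5. The saddle point should then sit about midway in geometry, with the new bond partly made and the old one partly broken. With no solvent to keep a charged tetrahedral intermediate alive, the forecaster expected a single smooth passage over one saddle. For the height, the forecaster thought that the softening features would offset part of the cost of the four-centre shape and of cleaving a strong carbon-carbon bond.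

Now follow the path. Two conventions come first: energies are given in electronic energy at B3LYP-D3(BJ)/def2-SVP in the gas phase, unless something else is named, and a barrier is counted from the minimum at the reactant end of the path. Also, by bond order is meant the Wiberg bond order in the IAO basis.

The place to look is the top of the path, where C5 stands between C2 and O6: at 39% of the stretch of the path in which the bonds change the electronic energy at B3LYP-D3(BJ)/def2-SVP in the gas phase is 71.1 kcal/mol above the minimum at the reactant end of the path, with C5-O6 at 1.78 Å (bond order 0.44), C2-C5 at 2.17 Å (0.29). On the position of the saddle point, the blind forecast that the transition state would be central holds: judged by how far the bond changes have come, the transition state is central. Now the sequence of the two bonds. The forecast that C5-O6 would change before C2-C5 along the path is one that the numbers lean against: the bond orders at the top of the path put the breaking of C2-C5 ahead, though not by enough on every measure for a firm call.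

Next, look at the product end, where C5 has settled on O6 and the distance to C2 has opened: at 99% of the stretch of the path in which the bonds change the electronic energy at B3LYP-D3(BJ)/def2-SVP in the gas phase is 31.5 kcal/mol above the minimum at the reactant end of the path, with C5-O6 at 1.39 Å (bond order 0.92), C2-C5 at 2.76 Å (0.01). The blind forecast that the path would run in one stage holds: the path has a single stage.

How high is the step? The path's own top corresponds to a barrier in electronic energy above the minimum at the reactant end of the path at B3LYP-D3(BJ)/def2-SVP in the gas phase that comes to 71.1 kcal/mol. A single-point energy on the same geometries yields a barrier in electronic energy above the minimum at the reactant end of the path at ωB97M-V/def2-TZVP//B3LYP-D3(BJ)/def2-SVP in the gas phase that comes to 72.5 kcal/mol. As to the height, the blind forecast of 42.0 kcal/mol for the barrier in electronic energy above the minimum at the reactant end of the path at B3LYP-D3(BJ)/def2-SVP in the gas phase came out 29.1 kcal/mol too low.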